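`O=c1o[cH:8][c:2](C(F)(F)F)[cH:3][cH:1]1.CC(=O)[C:6]#[CH:4]`

C1-C4 and C8-C6 are the two bonds to be made in `O=c1o[cH:8][c:2](C(F)(F)F)[cH:3][cH:1]1.CC(=O)[C:6]#[CH:4]>>CC(=O)[C:6]1=[CH:4][C@H:1]2C(=O)O[C@@H:8]1[C:2](C(F)(F)F)=[CH:3]2`. The step drawn here, read from left to right, is a Diels-Alder reaction of a 2-pyrone with an alkyne.

The left side holds two molecules. The pyrone is a six-membered ring of five carbons and one oxygen, with a carbonyl group on a carbon next to that oxygen. Going round from the ring oxygen, the atoms are C8, C2, C3, C1 and the carbonyl carbon; C8, C3 and C1 each bear one hydrogen, and C2 bears the trifluoromethyl group. The alkyne is a short open chain: C4 is its terminal carbon with one hydrogen, and C6 bears an acetyl group.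

The right side holds one molecule, a bicyclic lactone with C1 and C8 as bridgeheads, linked by three bridges of two atoms each: C3 and C2, C4 and C6, and the carbonyl carbon and the ring oxygen. New are C1-C4, between the pyrone carbon attached to the carbonyl carbon and the terminal alkyne carbon, and C8-C6, between the pyrone carbon attached to the ring oxygen and the carbon with the acetyl group. No bond is gone outright. As drawn, C2-C8 and C1-C3 are double in the pyrone and single in the product, C3-C2 is single in the pyrone and double in the product, and C4-C6 is triple in the alkyne and double in the product. In the product, C8 carries a hydrogen, the ring oxygen, C2 and C6, and C1 carries a hydrogen, the carbonyl carbon, C3 and C4; both are drawn as stereocentres.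

A reaction energy is the difference between the separate, relaxed molecules of the two sides; only the level of the energy changes: the geometries are those of B3LYP-D3(BJ)/def2-SVP; electronic energies in the gas phase are used throughout. The reaction energy of this step is -44.2 kcal/mol at B3LYP-D3(BJ)/def2-SVP, -36.8 kcal/mol at B3LYP-D3(BJ)/def2-TZVP: the reaction energy shifts by +7.4 kcal/mol. For this class (389 counted steps), the same change of level shifts the reaction energy by +7.0 kcal/mol in the median, by +6.3 kcal/mol to +8.0 kcal/mol in eight of ten; this step is among those counted and lies inside that span. On a further step of the class, the class's rule gives its reaction energy at B3LYP-D3(BJ)/def2-TZVP as the one at B3LYP-D3(BJ)/def2-SVP plus 7.0 kcal/mol, with a margin of 1.0 kcal/mol, that span's farthest reach from its median; the margin is on the shift between the two levels alone, not on how accurate either level is. This step by the rule: -44.2 kcal/mol plus 7.0 kcal/mol comes to -37.2 kcal/mol; at B3LYP-D3(BJ)/def2-TZVP the calculation gives -36.8 kcal/mol; 0.4 kcal/mol apart, inside the margin. For steps of this kind the more reliable ωB97M-V/def2-TZVP puts the reaction energy about 9 kcal/mol lower than B3LYP-D3(BJ)/def2-TZVP does, which would make it about -46 kcal/mol for this step.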